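The bonds to be made and broken can be read off `N#CC[C@@H:3]([C:1]#[CH:9])[O:6][CH:5]=[CH2:2]>>N#CC[CH:3]=[C:1]=[CH:9][CH2:2][CH:5]=[O:6]`: C2-C9 forms and O6-C3 breaks. As drawn, from left to right, this step is a propargyl Claisen-type [3,3]-sigmatropic rearrangement to an allene.

What stands at the reacting atoms of the reactant? C3 is a stereocentre as drawn, and it bears one hydrogen, a cyanomethyl group, the ethynyl group and O6. The ethynyl group consists of C1 and C9, joined by a triple bond, with C1 attached to C3 and one hydrogen on C9. O6 links C3 to a vinyl group: C5 bears one hydrogen and is joined by a double bond to C2, a methylene end.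

How are the two ends of the new bond connected? C2 and C9 are the outer carbons of the two unsaturated arms, and the chain between them runs through C5, O6, C3 and C1. At the saddle point the reacting atoms form a ring of six atoms.

Which other bonds change in the same step? C5-O6 rises to a double bond and C2-C5 drops to a single bond. C3-C1 rises to a double bond, and C1-C9 drops from a triple to a double bond.

What is new in the product, `N#CC[CH:3]=[C:1]=[CH:9][CH2:2][CH:5]=[O:6]`? An allene spans C3, C1 and C9, and an aldehyde group stands at C5, tied to the allene through the methylene C2. C3 now bears the cyanomethyl group and one hydrogen, and C9 bears one hydrogen and C2.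

Electronic energies in the gas phase, barriers from the reactant at its lowest located minimum; both levels on geometries from B3LYP-D3(BJ)/def2-SVP. From B3LYP-D3(BJ)/def2-SVP to B3LYP-D3(BJ)/def2-TZVP this step's barrier goes from 25.7 kcal/mol to 25.4 kcal/mol: by -0.3 kcal/mol. Its class, 112 steps computed alike, has a median of -1.1 kcal/mol for that change, with eight of ten from -1.8 kcal/mol to +0.3 kcal/mol: this step lies inside that span. In eight of ten or more of these steps the class's median, added to the barrier at B3LYP-D3(BJ)/def2-SVP, gave the barrier at B3LYP-D3(BJ)/def2-TZVP to within 1.4 kcal/mol: on a next step of the class computed alike allow for that much. Tried on this step: 24.6 kcal/mol expected, 25.4 kcal/mol found at B3LYP-D3(BJ)/def2-TZVP: off by 0.8 kcal/mol, inside the allowance.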